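Take the step as drawn: `[CH:1]#[N+:3][S-:9].C/[CH:7]=[N:2]/c1ccc(F)cc1>>C[C@@H:7]1[CH:1]=[N:3][S:9][N:2]1c1ccc(F)cc1`. What sits on the reacting atoms? C1 carries a single hydrogen and is triply bonded to N3, which bears the formal positive charge, and S9 at the far end bears the formal negative charge. In the other molecule, C7 carries a methyl group and a hydrogen, while N2 carries a benzene ring with fluorine para to the nitrogen. Across the arrow, C1-C7 forms and S9-N2 forms. C7-N2 drops to a single bond, and C1-N3 is drawn triple on the left and double on the right. The product is a five-membered ring.

The step drawn here, read from left to right, is a 1,3-dipolar cycloaddition of a nitrile sulfide to an imine. This way round is one of two ways in which these two partners could add; calculation alone does not settle which way such partners take in an experiment.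

Structures give no energy, so a sceptic has to ask. How high is the saddle point? From which starting point is that height counted, and does the figure stay put when the method changes? Each of these needs its own answer, and a bare figure for "the barrier" answers none of them.

Throughout, the level is ωB97M-V/def2-TZVP//B3LYP-D3(BJ)/def2-SVP in the gas phase, the energies are given in electronic energy and a barrier is counted from the separated molecules, unless something else is named. With that settled, the calculation gives a barrier of 16.5 kcal/mol above the separated molecules, in electronic energy at ωB97M-V/def2-TZVP//B3LYP-D3(BJ)/def2-SVP in the gas phase.

Yet the two partners also form a complex, and that minimum offers a second starting point. From there the calculation has a barrier of 23.6 kcal/mol above the complex of the two partners, in electronic energy at ωB97M-V/def2-TZVP//B3LYP-D3(BJ)/def2-SVP in the gas phase. How far apart do the two zeros lie at the level that supplied the geometries? Counted from the complex of the two partners the barrier in electronic energy at B3LYP-D3(BJ)/def2-SVP in the gas phase is 8.2 kcal/mol higher than counted from the separated molecules. The depth of the complex is no sharp number here: in a double-zeta basis close partners borrow each other's basis functions, and that lowers both the complex and the transition state by a few kcal/mol against the separated molecules.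

The next thing to test is the method. Suppose the structures stay untouched and only the energy evaluation changes: what does the same saddle point come to? Keeping the structures of the saddle point and of the minima on both sides as B3LYP-D3(BJ)/def2-SVP gave them, the barrier in electronic energy above the separated molecules in the gas phase is 9.4 kcal/mol at B3LYP-D3(BJ)/def2-SVP, 17.4 kcal/mol at B3LYP/6-31G(d), 16.3 kcal/mol at ωB97X-D/6-311+G(d,p) and 16.5 kcal/mol at ωB97M-V/def2-TZVP.

A careful reader then wants each shift stated on its own, starting with the older functional and its small basis. Set against B3LYP-D3(BJ)/def2-SVP, B3LYP/6-31G(d)//B3LYP-D3(BJ)/def2-SVP raises the barrier, counted from the separated molecules, by 8.0 kcal/mol; both barriers are in electronic energy in the gas phase. The same test applies to the range-separated functional with its triple-zeta basis. Set against B3LYP-D3(BJ)/def2-SVP, ωB97X-D/6-311+G(d,p)//B3LYP-D3(BJ)/def2-SVP raises the barrier, counted from the separated molecules, by 6.9 kcal/mol; both barriers are in electronic energy in the gas phase.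

One question remains: where does the step lead?

The path has a reaction energy that comes to -28.4 kcal/mol between the minima at the two ends of the path, in electronic energy at ωB97M-V/def2-TZVP//B3LYP-D3(BJ)/def2-SVP in the gas phase. The same path has a reaction energy that comes to -19.5 kcal/mol between the minima at the two ends of the path, in electronic energy at B3LYP-D3(BJ)/def2-SVP in the gas phase.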